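The step in front of me is `COC/[CH:5]=[N+:4]1\CCC(=O)[N-:8]1.C[CH:9]=[O:7]>>COC[C@@H:5]1[N:4]2CCC(=O)[N:8]2[O:7][C@@H:9]1C`. Two bonds have to form, C5-C9 and N8-O7. C5-N4 drops to a single bond. C9-O7 drops to a single bond. That is my list, and I work from it.

Now the partners. The left partner holds a five-membered ring. N4 carries the formal positive charge and N8 the formal negative one. C5 is double-bonded to N4 and bears the methoxymethyl group. The right partner is a carbonyl compound, with a methyl group on C9 and O7 as the carbonyl oxygen. So C5 ends up joined to C9, and N8 ends up joined to O7. The product carries a new five-membered ring.

As drawn, from left to right, this step is a 1,3-dipolar cycloaddition of an azomethine imine to a carbonyl group. This way round is one of two ways in which these two partners could add; calculation alone does not settle which way such partners take in an experiment.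

I fix the structures next. The saddle point, of endo shape, and the minima on both sides were optimised at B3LYP-D3(BJ)/def2-SVP. Those structures stay in place for everything below. Two questions are open for me. How high is the barrier? And how far does that number differ from level to level?

What follows is electronic energy at B3LYP-D3(BJ)/def2-SVP in the gas phase, with each barrier counted from the separated molecules, wherever nothing else is named. I begin at the geometry's own level. The calculation gives a 20.3 kcal/mol barrier at B3LYP-D3(BJ)/def2-SVP in the gas phase, in electronic energy, above the separated molecules for this saddle point. For the step as a whole I get a 10.3 kcal/mol reaction energy at B3LYP-D3(BJ)/def2-SVP in the gas phase, in electronic energy, between the separate, relaxed molecules of the two sides. Those two values are my reference.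

Next I take M06-2X/def2-TZVP, as a single point on those structures. What comes out for the saddle point? This single point yields a 25.9 kcal/mol barrier at M06-2X/def2-TZVP//B3LYP-D3(BJ)/def2-SVP in the gas phase, in electronic energy, above the separated molecules. Over the whole step it assigns a 7.9 kcal/mol reaction energy at M06-2X/def2-TZVP//B3LYP-D3(BJ)/def2-SVP in the gas phase, in electronic energy, between the separate, relaxed molecules of the two sides. What is the shift against my reference? Set against B3LYP-D3(BJ)/def2-SVP, M06-2X/def2-TZVP//B3LYP-D3(BJ)/def2-SVP raises the barrier, counted from the separated molecules, by 5.6 kcal/mol; both barriers are in electronic energy in the gas phase.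

One single point on the same structures remains. For the saddle point I find a 17.8 kcal/mol barrier at PBE0-D3(BJ)/def2-SVP//B3LYP-D3(BJ)/def2-SVP in the gas phase, in electronic energy, above the separated molecules. Over the whole step I find a 2.9 kcal/mol reaction energy at PBE0-D3(BJ)/def2-SVP//B3LYP-D3(BJ)/def2-SVP in the gas phase, in electronic energy, between the separate, relaxed molecules of the two sides. One shift is left to state. Set against B3LYP-D3(BJ)/def2-SVP, PBE0-D3(BJ)/def2-SVP//B3LYP-D3(BJ)/def2-SVP lowers the barrier, counted from the separated molecules, by 2.5 kcal/mol; both barriers are in electronic energy in the gas phase.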